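The cyanomethyl member: `N#CC[C:3](CC#N)=[C:6]=O.[CH:1]#[CH:8]>>N#CC[C:3]1(CC#N)[C:6](=O)[CH:1]=[CH:8]1`. The methoxymethyl member: `COC[C:3](COC)=[C:6]=O.[CH:1]#[CH:8]>>COC[C:3]1(COC)[C:6](=O)[CH:1]=[CH:8]1`.

As drawn, from left to right, either reaction is a [2+2] cycloaddition of a ketene with an alkyne to a cyclobutenone.

Single change between the two: the two cyanomethyl groups on C3 of the cyanomethyl member are two methoxymethyl groups in the methoxymethyl member. Everything else in the drawings is identical. Each member starts from a disubstituted ketene and acetylene. In the ketene, C3 is double-bonded to C6, and C6 carries the oxygen through a carbon-oxygen double bond. In acetylene, C1 and C8 are joined by a triple bond, and each holds one hydrogen. For both members, two bonds form: C3-C8 and C6-C1. C3-C6 drops to a single bond. C1-C8 is drawn triple on the left and double on the right. The varied group sits directly on C3, an atom that gains a bond; its methylene carbon is attached to C3, and the cyano or methoxy end lies one atom out. Two copies of it stand on C3, and no bond inside them changes as drawn. Product of each member: a cyclobutenone, a four-membered ring holding a ketone and one carbon-carbon double bond. In that product, C3 carries both groups and is bonded to the carbonyl carbon C6, while C1 and C8 each keep their hydrogen.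

Two barriers that lie 1.0 kcal/mol or less apart count as too close to call; for either member a barrier is the height above the separated molecules; each structure is optimised at B3LYP-D3(BJ)/def2-SVP, and the harmonic frequencies are computed on it at the same level; all barriers here come from one level, B3LYP-D3(BJ)/def2-SVP, in the gas phase; 298.15 K and 1 atm, ideal gas, are the conditions of the free energies; two freely moving molecules have become one body at the saddle point, which trades translation and rotation for vibration, and the free energy counts this trade where the electronic energy does not.

In electronic energy the calculation gives 20.5 kcal/mol for the cyanomethyl member and 27.9 kcal/mol for the methoxymethyl member, a gap of 7.4 kcal/mol with the cyanomethyl member as the lower.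

In free energy, the cyanomethyl member has a barrier of 31.3 kcal/mol and the methoxymethyl member one of 38.9 kcal/mol; the gap is 7.6 kcal/mol, and the lower barrier is the cyanomethyl member's.

Going from electronic energy to free energy, the barrier of the cyanomethyl member moves by +10.8 kcal/mol, that of the methoxymethyl member by +11.0 kcal/mol: the gap (the methoxymethyl member's barrier less the cyanomethyl member's) goes from +7.4 kcal/mol to +7.6 kcal/mol and so moves by 0.2 kcal/mol.

For the 66 pairs counted in this class, which 59 reactions make up, by size, the median move is 11.6 kcal/mol for a barrier and 1.0 kcal/mol for a gap, and eight gaps of ten move by 1.9 kcal/mol or less; the order that is called in electronic energy, in 57 pairs, stands in free energy in 51, is turned round in none and is too close to call in 6; this pair is one of those counted.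

When a further pair of the class is taken up, the gap in electronic energy carries over to free energy as it is, within 1.9 kcal/mol in eight cases of ten; a single barrier is another matter: its median move, 11.6 kcal/mol, is at least twice the gap's, 1.0 kcal/mol; these numbers leave aside how near the harmonic treatment comes to the truth.

For this pair the gap's move is 0.2 kcal/mol: within the 1.9 kcal/mol that covers eight cases of ten; the cyanomethyl member has the lower barrier in electronic energy and in free energy alike: the order holds.

How often such an estimate holds was counted on some computed cases of the class; for further cases it may hold less often.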